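`Cl/[CH:2]=[CH:4]/[CH:8]=[CH:6]/COC[CH:5]=[CH2:3]`

In the reactant, a chlorine atom sits on C2, at one end of the chain C2, C4, C8, C6, which holds a double bond between C2 and C4 and another between C8 and C6. C6 carries a methylene group joined through an oxygen atom to a second methylene group, and that one sits on C5. C5 is double-bonded to C3, a bare terminal methylene. The step as drawn is `Cl/[CH:2]=[CH:4]/[CH:8]=[CH:6]/COC[CH:5]=[CH2:3]>>Cl[C@H:2]1[CH2:3][C@H:5]2COC[C@H:6]2[CH:8]=[CH:4]1`. The new bonds are C6-C5 and C2-C3. C8-C4 rises to a double bond, while C6-C8, C4-C2 and C5-C3 each drop to a single bond. The product holds a five-membered ring with the oxygen atom, fused to a six-membered carbocycle. The step drawn here, read from left to right, is an intramolecular Diels-Alder reaction.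

The forecaster reasoned that neither reacting unit carried a strong activating group. It expected a barrier somewhat below that of a comparable bimolecular reaction because the tether should preorganize the two units. The forecaster thought that the short tether would keep C6 and C5 from a comfortable forming distance. C6-C5 should therefore lag and stay long at the transition state. The forecaster reasoned that lone-pair donation from the chlorine should favour early bonding at C2. C2-C3 was thus expected to change before C6-C5. Two bonds forming in a single event should give a path of one stage, and the transition state should lie near the middle of that path.

What follows is electronic energy at B3LYP-D3(BJ)/def2-SVP in the gas phase, with each barrier counted from the minimum at the reactant end of the path, wherever nothing else is named. By bond order is meant the Wiberg bond order in the IAO basis. The atoms to watch are C6 and C5, and C2 and C3. 24% of the way along the stretch of the path in which the bonds change, the electronic energy at B3LYP-D3(BJ)/def2-SVP in the gas phase lies 12.9 kcal/mol above the minimum at the reactant end of the path; C6-C5 measures 2.47 Å (bond order 0.12), C2-C3 measures 2.45 Å (0.15).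

Where does the transition state lie? The transition state lies at 44% of the stretch of the path in which the bonds change. The calculation finds a barrier that comes to 21.7 kcal/mol in electronic energy above the minimum at the reactant end of the path at ωB97M-V/def2-TZVP//B3LYP-D3(BJ)/def2-SVP in the gas phase. Beside it stands a barrier that comes to 16.9 kcal/mol in electronic energy above the minimum at the reactant end of the path at B3LYP-D3(BJ)/def2-SVP in the gas phase. The blind forecast of 24.0 kcal/mol for the barrier in electronic energy above the minimum at the reactant end of the path at B3LYP-D3(BJ)/def2-SVP in the gas phase lies 7.1 kcal/mol over the calculated value.

How far have the forming bonds come at that point? The blind forecast that the transition state would be central does not hold: early or late is judged here by the bond orders: on average the two forming bonds have come 34% of their way at the transition state (early under 40%, late over 60%), which makes it early; the place on the way, in per cent of the stretch, is a second measure. C2-C3 and C6-C5 are about equally far along at the transition state.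

Do the two bonds change together or one after the other? C2-C3 reaches half of its change at 52% of the stretch of the path in which the bonds change, and C6-C5 reaches half of its change at 55% of that stretch. On the sequence of the two bonds: the blind forecast that C2-C3 would change before C6-C5 along the path stays open: the calculation does not settle it. The forecast that the path would run in one stage holds: the path has a single stage.

Beyond the transition state, the bonds to read are still C6-C5 and C2-C3. 73% of the way along the stretch of the path in which the bonds change, the electronic energy at B3LYP-D3(BJ)/def2-SVP in the gas phase lies 1.2 kcal/mol above the minimum at the reactant end of the path; C6-C5 measures 1.98 Å (bond order 0.74), C2-C3 measures 1.89 Å (0.80). From the point at 73% of that stretch the energy has 41.8 kcal/mol yet to fall to the minimum at the product end of the path. The step has a reaction energy of -40.6 kcal/mol in electronic energy between the minima at the two ends of the path at B3LYP-D3(BJ)/def2-SVP in the gas phase.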